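The forecaster thought first of a ring contraction when it saw `C[c:2]1[n:6][n:9][c:5](O)[n:3][cH:7]1` set beside `C[C-:2]=[N+:6]=[N:9][C:5]1(O)[N:3]=[CH:7]1`. The drawn structures show the skeleton of it. The six-membered ring of the reactant carries a methyl group on C2 and a hydroxyl group on C5. C2-C7 breaks, and C5-C7 forms. That closes a three-membered ring of C5, N3 and C7, with the hydroxyl group still on C5. C2, N6 and N9 end up as an open chain hanging from C5, drawn with a negative formal charge on C2 and a positive one on N6.

The forecaster reasoned that the reactant would give up the delocalization of its ring as C2-C7 stretched. It reasoned that the product would be a high-energy species, with a small ring and a nitrile imine unit in one molecule. The forecaster judged that neither the hydroxyl group nor the methyl group could make up for those costs. The step was therefore expected to be strongly uphill, and the forecaster inferred that the transition state should look like the product. On the lengths, the forecaster expected the breaking bond to be largely severed at the saddle point, and it expected the new bond to be largely made but still somewhat longer than a finished single bond. With all the costs falling in one step, the barrier was expected to lie above what pericyclic reactions usually ask.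

Now the calculation. For the shape of the route, the path has a single stage. The saddle point is identified by a single imaginary frequency of 449i cm-1, and the calculation gives lengths of 1.56 Å for C5-C7 and 2.15 Å for C2-C7 at the transition state. For reference, the calculation gives C2-C7 measuring 1.41 Å at the reactant end of the path and C5-C7 measuring 1.43 Å at the product end of the path.

A word on terms: by bond order is meant the Wiberg bond order in the IAO basis, by charge the IAO charge, at B3LYP-D3(BJ)/def2-SVP. On that measure C5-C7 has made 79% of its change in bond order at the transition state, and C2-C7 has made 76% of its change in bond order. The motion along the imaginary mode is shared out as follows: C2-C7 makes up 82% of the stretching of the two forming and breaking bonds in the imaginary mode.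

For the energies a convention is needed: energies are given in electronic energy at ωB97M-V/def2-TZVP//B3LYP-D3(BJ)/def2-SVP in the gas phase, unless something else is named, and a barrier is counted from the minimum at the reactant end of the path. Across the three methods applied, on this one geometry the barrier in electronic energy above the minimum at the reactant end of the path in the gas phase comes to 109.5 kcal/mol at B3LYP-D3(BJ)/def2-SVP, 109.1 kcal/mol at M06-2X/def2-TZVP and 110.5 kcal/mol at ωB97M-V/def2-TZVP. For the step as a whole the calculation gives a reaction energy of 92.6 kcal/mol in electronic energy between the minima at the two ends of the path at ωB97M-V/def2-TZVP//B3LYP-D3(BJ)/def2-SVP in the gas phase.

That leaves the verdicts, item by item. On the position of the saddle point, the blind forecast that the transition state would be late holds: this is a late transition state. On the breaking bond, the blind forecast of 2.10 Å for C2-C7 at the transition state came out 0.05 Å too short, which counts as a hit. On the forming bond, the forecast of 1.80 Å for C5-C7 came out 0.24 Å too long. On the height of the climb, the blind forecast of 65.0 kcal/mol for the barrier in electronic energy above the minimum at the reactant end of the path at ωB97M-V/def2-TZVP//B3LYP-D3(BJ)/def2-SVP in the gas phase came out 45.5 kcal/mol too low.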